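`COC(=O)C[N+:3](=[CH2:2])[O-:7].NC(=O)[CH:6]=[CH2:8]`

Five atoms make up the ring of reacting atoms at the saddle point of this step: C2, N3, O7, C8 and C6. The step as drawn is `COC(=O)C[N+:3](=[CH2:2])[O-:7].NC(=O)[CH:6]=[CH2:8]>>COC(=O)C[N:3]1[CH2:2][C@@H:6](C(N)=O)[CH2:8][O:7]1`. On the left, N3 carries a positive formal charge, is double-bonded to the methylene carbon C2 and is single-bonded to O7, which carries the negative formal charge. N3 also bears a methylene group that links it to the ester group. In the other partner, C6 holds the carbamoyl group and is double-bonded to the terminal carbon C8. Reading across the arrow, two bonds form, C2-C6 and O7-C8, and they close a five-membered ring in the product. C2-N3 drops to a single bond, and C6-C8 drops to a single bond.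

As drawn, from left to right, this step is a 1,3-dipolar cycloaddition of a nitrone to an alkene.

Optimisation at B3LYP-D3(BJ)/def2-SVP in gas phase located the saddle point and the minima on both sides, and every other level in this discussion is a single point on those geometries. At the saddle point the shape is exo, with the carbamoyl group as the reference group. The discussion covers this one saddle point and passes no judgement among the levels. How high does the barrier come out for the level of the optimisation, what do the other levels give for the same structures, and how much energy separates the two sides of the step?

Unless the sentence names something else, read every energy as electronic energy at B3LYP-D3(BJ)/def2-SVP in the gas phase and every barrier as measured from the separated molecules. Starting with the structures as optimised, the calculation gives a barrier of 3.2 kcal/mol at B3LYP-D3(BJ)/def2-SVP in the gas phase, in electronic energy, above the separated molecules. The first of the other levels keeps the basis set and leaves the dispersion term out. Its result is a barrier of 12.5 kcal/mol at B3LYP/def2-SVP//B3LYP-D3(BJ)/def2-SVP in the gas phase, in electronic energy, above the separated molecules. Two further levels follow, each with a functional and a basis set of its own. The next level yields a barrier of 7.3 kcal/mol at M06-2X/6-311+G(d,p)//B3LYP-D3(BJ)/def2-SVP in the gas phase, in electronic energy, above the separated molecules. The remaining level returns a barrier of 8.8 kcal/mol at ωB97M-V/def2-TZVP//B3LYP-D3(BJ)/def2-SVP in the gas phase, in electronic energy, above the separated molecules.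

Now the energy between the two sides of the step, in the same order of levels. For the structures as optimised, the calculation arrives at a -36.3 kcal/mol reaction energy at B3LYP-D3(BJ)/def2-SVP in the gas phase, in electronic energy, between the separate, relaxed molecules of the two sides. With the dispersion term left out, the result is a -29.0 kcal/mol reaction energy at B3LYP/def2-SVP//B3LYP-D3(BJ)/def2-SVP in the gas phase, in electronic energy, between the separate, relaxed molecules of the two sides. The next level has a -40.4 kcal/mol reaction energy at M06-2X/6-311+G(d,p)//B3LYP-D3(BJ)/def2-SVP in the gas phase, in electronic energy, between the separate, relaxed molecules of the two sides. The remaining level has a -38.4 kcal/mol reaction energy at ωB97M-V/def2-TZVP//B3LYP-D3(BJ)/def2-SVP in the gas phase, in electronic energy, between the separate, relaxed molecules of the two sides.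

How far does each barrier stand from the one at the level of the optimisation? The dispersion term comes first, in the order used above. At B3LYP-D3(BJ)/def2-SVP, in electronic energy, the D3(BJ) dispersion term lowers the barrier, counted from the separated molecules, by 9.3 kcal/mol. Turning to the next level, going from B3LYP-D3(BJ)/def2-SVP to M06-2X/6-311+G(d,p)//B3LYP-D3(BJ)/def2-SVP, in electronic energy in the gas phase, raises the barrier, counted from the separated molecules, by 4.1 kcal/mol. For the remaining level, going from B3LYP-D3(BJ)/def2-SVP to ωB97M-V/def2-TZVP//B3LYP-D3(BJ)/def2-SVP, in electronic energy in the gas phase, raises the barrier, counted from the separated molecules, by 5.6 kcal/mol.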